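I start at the metal, with the groups beside it. `[Pd+:2](<-[P:1](C(C)C)(C(C)C)C(C)C)(<-[OH:4][B-:5](O)(O)[c:3]1cccs1)[c:6]1c(c(oc1-c1ccc(cc1)/C(=N/[H])N)-c1ccc(/C(=N/[H])N)cc1)COC>>[Pd:2](<-[P:1](C(C)C)(C(C)C)C(C)C)([c:6]1c(c(-c2ccc(/C(N)=N/[H])cc2)oc1-c1ccc(cc1)/C(N)=N/[H])COC)(<-[OH:4][B:5](O)O)[c:3]1sccc1` Pd2 carries triisopropylphosphine through P1. C6 brings the furan ring, which also carries a methoxymethyl arm and two phenyl rings, each with an amidine group. O4 is a hydroxyl oxygen on B5, and B5 holds two further hydroxyl groups and the thiophene ring through C3. Both geometries and energies were computed with OrbMol v2 (a neural network potential). The drawing leaves it out, but C3 bridges B5 and Pd2 from the start. I see a four-membered ring: Pd2, O4, B5, C3. Pd2-C3 forms and C3-B5 breaks. The step is an aryl transfer from boron to palladium (a transmetalation). I keep my frame tight and stay with this one event. This is a single step of the cycle, from a complex treated as already formed.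

The forecaster saw a cationic palladium and an anionic boronate in one complex, with the ring of Pd2, O4, B5 and C3 already assembled, and judged that little reorganisation was needed. It reasoned that the electron-rich thiophene ring, held by a weak, polarised carbon-boron bond, would slide readily to the electrophilic metal, its pi system easing the saddle point. The cost, in its view, lay in stretching C3-B5, squeezing the ring and bearing the isopropyl groups, which still left the barrier small. It then took the loss of charge separation, with boron turned neutral and palladium gaining a strong carbon bond, as a clear downhill drive in the gas phase. It trimmed that drive because C3 opposite the phosphine put two strong donors in a strained arrangement and O4 became a weaker donor. A strongly downhill step with a small barrier suggested to it an early to central saddle point, with the forming bond still somewhat long and the breaking bond stretched only a little.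

Now the calculation. Where do the groups stand around the metal? Around Pd2, C3 faces P1 and O4 faces C6 at the saddle. How far has the new bond come? Pd2-C3 passes from 2.40 Å through 2.11 Å in the transition state to 2.04 Å. The guess for the forming bond at the transition state, 2.23 Å, turned out 0.12 Å too long. And the boron side? C3-B5 is 1.65 Å before the step and 2.00 Å at the saddle. For the breaking bond at the saddle point the forecast stood at 1.85 Å, 0.15 Å too short. What do the other contacts do? Pd2-O4 passes from 2.15 Å before the step to 2.17 Å at the saddle. Pd2-C6 reads 1.97 Å at the transition state, against 1.97 Å before the step and 1.96 Å after the step. I check the angles next. At the transition state the angle C6-Pd2-C3 comes to 91°; it is 107° before the step and 85° after the step. The angle P1-Pd2-C3 is 174° in the transition state and 179° after the step.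

Now the energies. The potential imitates ωB97M-V with def2-TZVPD. What does the climb cost? Numbers mean gas-phase electronic energy, counted from the starting form, save where noted. I read a barrier of 6.0 kcal/mol in electronic energy. The barrier belongs to one initial conformer. The thermal terms give a barrier of 5.4 kcal/mol in free energy at 298 K, low modes after Grimme. On the barrier in electronic energy the forecaster gave 9.0 kcal/mol, which is 3.0 kcal/mol too high. Where does the step finish? The end lies 11.6 kcal/mol below the start in electronic energy. The free energy of the step at 298 K comes to -12.0 kcal/mol. I also note 17.6 kcal/mol in electronic energy for the reverse step. For the end minus the start in electronic energy the forecast was -18.0 kcal/mol, 6.4 kcal/mol too low.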